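Notes on this step, for later. The forecaster saw the structures, the bonds that change, the level, the medium and what was asked, and it saw no number of the calculation. The reaction as drawn is `Cc1cccc[n:6]1.C[CH:4](C)[Br:8]>>Cc1cccc[n+:6]1[CH:4](C)C.[Br-:8]`.

The step drawn here, read from left to right, is a Menshutkin-type alkylation of an azine at nitrogen by an alkyl halide.

Partner A is `Cc1cccc[n:6]1`, which bears N6, and partner B is `C[CH:4](C)[Br:8]`, which bears C4 and Br8. N6 is the ring nitrogen of partner A, and a methyl group stands on the ring carbon next to it. C4 carries two methyl groups and Br8. N6-C4 forms and C4-Br8 breaks. The products are a ring with a formal plus charge on N6 and a free bromide anion.

The forecaster pictured N6 attacking C4 from the side opposite Br8. Bromide would leave while the new bond forms. The forecaster reasoned that the two methyl groups on C4 would get in the way of that approach and raise the barrier. The methyl group beside N6 should hamper the attack as well and push the barrier up further. The forecaster argued that bromide should leave readily and that the surrounding medium should help pull the charges apart. The forecaster concluded that these effects would decide the height of the barrier. For the geometry, the forecaster expected C4-Br8 to be clearly stretched. N6-C4 should still be longer than the finished bond. The forecaster judged that the transition state would be central.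

Now the calculation. The saddle point has a single imaginary frequency of 296i cm-1, and of the stretching of the two forming and breaking bonds in the imaginary mode, N6-C4 makes up 53%.

Take the breaking bond. The path runs from a C4-Br8 distance of 2.03 Å at the reactant end of the path to a C4-Br8 distance of 2.66 Å at the transition state. The forecast of 2.52 Å for C4-Br8 is 0.14 Å shorter than the calculated value and counts as a hit.

Then the forming bond. The optimised saddle point has an N6-C4 distance of 2.41 Å, and the path ends with an N6-C4 distance of 1.51 Å at the product end of the path. The blind forecast of 2.10 Å for N6-C4 at the transition state is 0.31 Å shorter than the calculated value.

How far have the bonds come? Charges are IAO charges and bond orders are Wiberg bond orders in the IAO basis, at B3LYP-D3(BJ)/ma-def2-SVP (with p functions on hydrogen). The saddle point carries an N6-C4 bond order of 0.21 at the transition state and a C4-Br8 bond order of 0.37. N6-C4 stands at 23% of its change in bond order, and C4-Br8 stands at 59% of its change in bond order. The two forming and breaking bonds have made 41% of their change in bond order on average, with a synchronicity of 0.55 at the transition state. At the transition state, C4-Br8 is further along than N6-C4. The blind forecast that the transition state would be central holds: this is a central transition state. Along the path the bonds change in one stage.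

Next, the charges on the atoms involved, taken one atom at a time. The nitrogen end shows N6 with a charge of -0.34 e at the reactant end of the path and N6 with a charge of -0.25 e at the transition state. The leaving atom shows Br8 with a charge of -0.19 e at the reactant end of the path and Br8 with a charge of -0.71 e at the transition state. Between the two molecules, partner A has given up 0.18 e of charge at the transition state, and partner B has taken up 0.18 e of charge at the transition state.

Energies come last in these notes. The level is ωB97M-V/def2-TZVP//B3LYP-D3(BJ)/ma-def2-SVP (with p functions on hydrogen) in a conductor-like polarizable continuum model of acetonitrile and the energies are given in electronic energy, unless something else is named; a barrier is counted from the complex of the two partners; the geometries were optimised in that medium too. The step as a whole comes out with a -19.0 kcal/mol reaction energy in electronic energy between the minima at the two ends of the path at ωB97M-V/def2-TZVP//B3LYP-D3(BJ)/ma-def2-SVP (with p functions on hydrogen) in a conductor-like polarizable continuum model of acetonitrile. The climb to the saddle point is a barrier of 21.2 kcal/mol in electronic energy above the complex of the two partners at ωB97M-V/def2-TZVP//B3LYP-D3(BJ)/ma-def2-SVP (with p functions on hydrogen) in a conductor-like polarizable continuum model of acetonitrile. The blind forecast of 25.0 kcal/mol for the barrier in electronic energy above the complex of the two partners at ωB97M-V/def2-TZVP//B3LYP-D3(BJ)/ma-def2-SVP (with p functions on hydrogen) in a conductor-like polarizable continuum model of acetonitrile lies 3.8 kcal/mol over the calculated value.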